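Student: For `CC[CH2:10]/[C:5](C)=[CH:7]\[CH:4]=[CH:8]/[CH:2]=[CH2:9]>>CC\[CH:10]=[C:5](C)/[CH:7]=[CH:4]\[CH:8]=[CH:2]/[CH3:9]`, how high is the climb, and where does the hydrogen stand at the top of it?

Tutor: The first thought of a forecaster who saw only these structures was that a hydrogen would travel along a conjugated chain. As drawn, from left to right, this step is a [1,7]-sigmatropic hydrogen shift.

Let us read the drawing slowly. C10 carries an ethyl group and H10, and it is joined to C5, which bears a methyl group. From C5 the chain runs through C7, C4, C8 and C2 to C9, the methylene end, with double bonds at C5-C7, C4-C8 and C2-C9. H10-C10 breaks and H10-C9 forms. On the product side the double bonds are C10-C5, C7-C4 and C8-C2, and C9 has become the carbon of a methyl group.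

Now take the forecast, which came from the structures alone. The forecaster argued that a chain with this cis arrangement should let its two ends approach each other readily. It reasoned that the alkyl groups should make the hydrogen on C10 easy to move. It thought of C9 as an open terminus and the natural end of the chain. From these points the forecaster inferred a figure for the barrier. For the top of the climb it pictured H10 roughly midway between C10 and C9. Both partial bonds should be clearly stretched, with the breaking bond slightly shorter than the forming one. The forecaster concluded that the transition state should be central.

Now to the calculation, beginning with H10 itself. At one end of the path H10 sits on C10, with an H10-C10 distance of 1.10 Å at the reactant end of the path. At the other end the former H10 sits on C9, with an H10-C9 distance of 1.11 Å at the product end of the path. Between those ends stands the saddle point, which carries a single imaginary frequency of 1386i cm-1.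

Take the forming bond there: the optimised structure has an H10-C9 distance of 1.37 Å at the transition state. The forecast of 1.45 Å for H10-C9 was 0.08 Å too long, which counts as a hit. The breaking bond comes next, with an H10-C10 distance of 1.36 Å. The forecast of 1.40 Å for H10-C10 was 0.04 Å too long, which counts as a hit. H10-C9 at the transition state, 1.37 Å, and H10-C10, 1.36 Å, are about the same.

For what comes next, charges are IAO charges and bond orders are Wiberg bond orders in the IAO basis, at B3LYP-D3(BJ)/def2-SVP. The two bonds to the moving hydrogen stand at H10-C9 with a bond order of 0.46 at the transition state and H10-C10 with a bond order of 0.45. H10-C9 has covered 49% of the way to its product bond order, and H10-C10 has covered 52% of the way to its product bond order. The two forming and breaking bonds have made 50% of their change in bond order on average. The blind forecast that the transition state would be central holds: the transition state is central. The same saddle point shows a synchronicity of 0.97 at the transition state, and at the transition state, H10-C10 and H10-C9 are about equally far along. Of the stretching of the two forming and breaking bonds in the imaginary mode, H10-C9 makes up 50%.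

The chain takes part in the same step. Of the bonds drawn double in the product, the saddle point has C10-C5 with a bond order of 1.27 at the transition state, C7-C4 with a bond order of 1.37 and C8-C2 with a bond order of 1.41. Of those drawn double in the reactant, it has C5-C7 with a bond order of 1.47, C4-C8 with a bond order of 1.46 and C2-C9 with a bond order of 1.38.

You may also like to see the charges on the two carbons at the ends of the shift. C10 carries -0.23 e on C10 at the reactant end of the path and -0.19 e on C10 at the transition state. C9 carries -0.28 e on C9 at the reactant end of the path and -0.34 e on C9 at the transition state. The path has a single stage.

That leaves the first half of your question, the height of the climb. Barriers are counted from the reactant at its lowest located minimum; unless something else is named they are given in electronic energy, in the gas phase, at ωB97X-D/def2-TZVP//B3LYP-D3(BJ)/def2-SVP. The calculation arrives at a barrier of 27.5 kcal/mol in electronic energy above the reactant at its lowest located minimum at ωB97X-D/def2-TZVP//B3LYP-D3(BJ)/def2-SVP in the gas phase. The blind forecast of 22.0 kcal/mol for the barrier in electronic energy above the reactant at its lowest located minimum at ωB97X-D/def2-TZVP//B3LYP-D3(BJ)/def2-SVP in the gas phase was 5.5 kcal/mol too low.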